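I begin with the drawing: `C[Se:5]Cc1ccccc1.C[C:2](=[O:7])[O:3][OH:1]>>C[Se@:5](Cc1ccccc1)=[O:1].C[C:2]([OH:7])=[O:3]`. Se5 carries a methyl group and a benzyl group. O1 is the outer oxygen of the peroxy unit, bonded to O3 and to H1. O3 sits on C2, and C2 also bears O7 and a methyl group. The step drawn here, read from left to right, is an oxidation of a selenide to the selenoxide by a peracid. I read the changes off the two sides. Se5-O1 forms. O1-O3 breaks. O1-H1 breaks, and H1-O7 forms. C2-O7 drops to a single bond, and O3-C2 rises to a double bond.

Now my questions. How high is the barrier of this one saddle point? What number does it take in each kind of energy? From where do I count it?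

I need a convention before any energy. Here the level is ωB97M-V/def2-TZVP//B3LYP-D3(BJ)/def2-SVP in the gas phase, energies are told in electronic energy and a barrier is measured from the separated molecules, save where something else is named. My starting number is a 12.8 kcal/mol barrier in electronic energy above the separated molecules at ωB97M-V/def2-TZVP//B3LYP-D3(BJ)/def2-SVP in the gas phase. I go on to zero-point energy, which brings a 12.5 kcal/mol barrier in electronic energy with zero-point energy above the separated molecules at ωB97M-V/def2-TZVP//B3LYP-D3(BJ)/def2-SVP in the gas phase.

The enthalpy of activation is the heat taken up at constant pressure in going from the starting molecules to the transition state, with vibrational and thermal energy included. For this step I get a 12.6 kcal/mol barrier in enthalpy above the separated molecules at ωB97M-V/def2-TZVP//B3LYP-D3(BJ)/def2-SVP in the gas phase.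

The calculation arrives at a 24.5 kcal/mol barrier in free energy (harmonic, 1 atm) above the separated molecules at ωB97M-V/def2-TZVP//B3LYP-D3(BJ)/def2-SVP in the gas phase. I change the treatment of the low modes and get a 25.6 kcal/mol barrier in free energy (low modes after Grimme, 1 atm) above the separated molecules at ωB97M-V/def2-TZVP//B3LYP-D3(BJ)/def2-SVP in the gas phase. Next I change the standard state. The harmonic treatment now gives a 22.6 kcal/mol barrier in free energy (harmonic, 1 M) above the separated molecules at ωB97M-V/def2-TZVP//B3LYP-D3(BJ)/def2-SVP in the gas phase. The Grimme treatment gives a 23.7 kcal/mol barrier in free energy (low modes after Grimme, 1 M) above the separated molecules at ωB97M-V/def2-TZVP//B3LYP-D3(BJ)/def2-SVP in the gas phase.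

So far I have kept one starting point. The two partners also meet in a minimum at the reactant end of the path, so I move my zero there. The saddle point now stands at an 18.7 kcal/mol barrier in electronic energy above the complex of the two partners at ωB97M-V/def2-TZVP//B3LYP-D3(BJ)/def2-SVP in the gas phase. In free energy I read an 18.6 kcal/mol barrier in free energy (harmonic, 1 atm) above the complex of the two partners at ωB97M-V/def2-TZVP//B3LYP-D3(BJ)/def2-SVP in the gas phase. How far apart are the two zeros? Counted from the complex of the two partners the barrier in electronic energy at B3LYP-D3(BJ)/def2-SVP in the gas phase is 9.5 kcal/mol higher than counted from the separated molecules. The depth of the complex is no sharp number here: in a double-zeta basis close partners borrow each other's basis functions, and that lowers both the complex and the transition state by a few kcal/mol against the separated molecules.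

Where does the step lead? I find a reaction energy that comes to -39.9 kcal/mol in electronic energy between the minima at the two ends of the path at B3LYP-D3(BJ)/def2-SVP in the gas phase. I also find a reaction energy that comes to -41.4 kcal/mol in electronic energy between the minima at the two ends of the path at ωB97M-V/def2-TZVP//B3LYP-D3(BJ)/def2-SVP in the gas phase.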